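Bonds to make and break in `Cl[C:13]1=[CH:7][CH2:11][CH2:1][CH:4]=[CH:8]1.Cl[C:5]#[CH:3]>>Cl[c:13]1[cH:7][cH:11][cH:1][cH:4][cH:8]1.Cl[CH:5]=[CH2:3]`: H11-C3 and H1-C5 form, H11-C11 and C1-H1 break. The step drawn here, read from left to right, is a transfer of two hydrogens from a cyclohexadiene to an alkyne, drawn as one step. The cyclohexadiene is a six-membered carbon ring with chlorine on C13. Its double bonds are C13-C7 and C4-C8, joined through the single bond C8-C13. C7 is bonded to C11, C4 is bonded to C1, and C11 and C1 are bonded to each other. These two neighbouring carbons are the methylene groups of the ring: H11 is one of the pair on C11, and H1 is one of the pair on C1. The alkyne is chloroethyne, with the triple bond C3-C5; C5 bears chlorine and C3 bears one hydrogen. H11 passes from C11 to C3, the end of the alkyne with the hydrogen, and H1 passes from C1 to C5, the end with the chlorine. C11-C1, C11-C7, C1-C4 and C8-C13 gain double-bond character, and C13-C7 and C4-C8 give up part of theirs. New in the products are a benzene ring, in which C11 and C1 each bear one hydrogen, and the double bond C3-C5 of vinyl chloride, with the former H1 on C5 and the former H11 on C3. Measured from the separated molecules, the two barriers share one level, B3LYP-D3(BJ)/def2-SVP, which also gave geometries and harmonic frequencies; each gas counts as ideal, 1 atm, 298.15 K; in this class two molecules meet at the saddle point. The Gibbs free energy of activation is the electronic barrier plus the changes in zero-point energy and thermal enthalpy, plus the entropy term, which is minus the temperature times the change in entropy. This step's barrier: 21.9 kcal/mol in electronic energy, 29.7 kcal/mol in free energy; the correction is +7.8 kcal/mol. By itself the entropy term is +11.2 kcal/mol: two molecules that moved freely are one unit at the saddle point, and that motion is now vibration. The median of the corrections over 46 counted steps of this class is +7.6 kcal/mol; between +7.1 kcal/mol and +9.1 kcal/mol lie four of five; the step told here lies inside that range. An estimate for a further step of the class: its electronic barrier and 7.6 kcal/mol on top, give or take 1.5 kcal/mol; at least four counted steps in five bear that out. Here: 29.5 kcal/mol by the sum, 29.7 kcal/mol by the calculation: 0.2 kcal/mol apart, inside the margin. B3LYP-D3(BJ)/def2-SVP puts this step's electronic barrier too low: on the same geometries ωB97M-V/def2-TZVP gives 32.8 kcal/mol.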